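`O=[N+]([O-])c1cccc([C:1]([CH:2]=[CH2:7])=[N+:9]=[N-:5])c1`

C7-N5 is the one bond that has to be made, and no pair of bonded atoms comes apart, in `O=[N+]([O-])c1cccc([C:1]([CH:2]=[CH2:7])=[N+:9]=[N-:5])c1>>O=[N+]([O-])c1cccc([C:1]2=[CH:2][CH2:7][N:5]=[N:9]2)c1`. As drawn, from left to right, this step is a 1,5-electrocyclisation of a vinyldiazo compound to a 3H-pyrazole. On the left stands an open-chain molecule. C1 is the diazo carbon: it bears a benzene ring, the vinyl group through C2, and the two-nitrogen chain through N9. The benzene ring carries a nitro group meta to C1. N9 has a formal positive charge, and N5, the terminal nitrogen, has a formal negative charge. C2 bears one hydrogen, and C7, the end of the vinyl group, bears two. N9 and N5 bear no hydrogen. On the right stands a bicyclic-free molecule of two separate rings, the benzene ring and a new five-membered ring. The new ring runs from C1 through C2, C7, N5 and N9 back to C1. C2-C1 rises to a double bond, and C7-C2 drops to a single bond. The carbon-nitrogen bond at the diazo carbon is drawn double on the left and single on the right. In the product, C7 is a ring methylene between C2 and N5, and C1 is bonded to the benzene ring, to C2 and to N9. Neither N9 nor N5 carries a formal charge there. A reaction energy is the difference between the reactant and the product, each at its lowest located minimum; one set of geometries, optimised at B3LYP-D3(BJ)/def2-SVP, serves both levels; the energies are electronic, in the gas phase. At B3LYP/def2-SVP this step's reaction energy is -8.8 kcal/mol; at B3LYP-D3(BJ)/def2-SVP it is -8.6 kcal/mol; the shift is +0.2 kcal/mol. In this class, with 97 steps counted, the median shift is +0.4 kcal/mol and eight of ten fall between 0.0 kcal/mol and +0.7 kcal/mol; among those counted, this step lies inside that span. As to a further step of the class, its reaction energy at B3LYP/def2-SVP plus 0.4 kcal/mol stands for the one at B3LYP-D3(BJ)/def2-SVP, with a margin of 0.4 kcal/mol (how far the span above reaches from its median); what the margin covers is the shift's spread among the counted steps, not the error of either level. Applied to this step, the rule turns -8.8 kcal/mol into -8.4 kcal/mol (plus 0.4 kcal/mol); the calculation at B3LYP-D3(BJ)/def2-SVP has -8.6 kcal/mol, a gap of 0.2 kcal/mol, inside the margin. This step's reaction energy is better taken from ωB97M-V/def2-TZVP, which on the same geometries gives -15.6 kcal/mol.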